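Which bonds change in the step `c1cc(/[CH:2]=[CH:7]/[CH2:3][N:6]=[N+:8]=[N-:9])ccn1>>c1cc([C@@H:2]([N:9]=[N+:8]=[N-:6])[CH:7]=[CH2:3])ccn1`, and what does each reacting atom bear on either side of it?

As drawn, from left to right, this step is a [3,3]-sigmatropic shift of an allylic azide (Winstein rearrangement).

N9-C2 forms in this step. N6-C3 breaks in this step. Between these two ends of the carbon chain, C7-C2 drops to a single bond and C3-C7 rises to a double bond.

The reactant is a three-carbon chain, C2, C7 and C3, with a pyridine ring on C2 and an azide group on C3. The ring is six-membered, and the chain is attached across from the ring nitrogen. C2 and C7 are the two carbons of the double bond, drawn trans, and each bears one hydrogen; C3 is a methylene carbon. The azide group is a chain of three nitrogens: N6 is bonded to C3, N8 stands in the middle with a positive formal charge, and N9 is the free end with a negative formal charge. In the reactant, N9 and C2 are joined only through N8, N6, C3 and C7.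

In the product, C2 is a stereocentre bearing hydrogen, the pyridine ring, C7 and N9. C7 and C3 make up a vinyl group with C3 as its methylene end, and the azide group is attached through N9, with N8 still in the middle and the negative formal charge on the free end, N6.

Both barriers are electronic energies in the gas phase, counted from the reactant at its lowest located minimum, on geometries from B3LYP-D3(BJ)/def2-SVP. Between B3LYP/def2-SVP and B3LYP-D3(BJ)/def2-SVP this step's barrier moves by -2.8 kcal/mol: from 28.8 kcal/mol to 26.0 kcal/mol. The class's own record, 46 steps computed alike: a median move of -2.7 kcal/mol, eight of ten from -2.9 kcal/mol to -2.3 kcal/mol: this step lies inside that span. The barrier at B3LYP/def2-SVP with the class's median added came within 0.4 kcal/mol of the barrier at B3LYP-D3(BJ)/def2-SVP in eight of ten or more of these steps: allow for as much on a next step of the class. For this step the sum is 26.1 kcal/mol and the barrier at B3LYP-D3(BJ)/def2-SVP 26.0 kcal/mol: 0.1 kcal/mol apart, within the allowance; without the median added the miss is 2.8 kcal/mol; this step is one of the 46 steps counted.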